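The ring of atoms in which the bonds change can be read off this reaction: `COC[C:1](COC)=[S+:9][O-:8].FC(F)(F)[C:3]#[CH:4]>>COC[C:1]1(COC)[S:9][O:8][CH:4]=[C:3]1C(F)(F)F`.

The step drawn here, read from left to right, is a 1,3-dipolar cycloaddition of a sulfine (a thiocarbonyl oxide) to an alkyne.

What is the molecule on the left that carries the charges? It is the sulfine. Its carbon, C1, is doubly bonded to S9, and S9 is bonded to O8. S9 carries a formal positive charge and O8 a formal negative one. Two methoxymethyl groups stand on C1.

What is its partner? It is a terminal alkyne, with a triple bond between C3 and C4. C3 bears a trifluoromethyl group, and C4 bears a hydrogen.

What stands on the right? There is one neutral molecule, and it contains a ring of five atoms: one sulfur, one oxygen and three carbons.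

Which end of the alkyne meets which end of the sulfine? C1-C3 forms, joining the carbon with the two methoxymethyl groups to the alkyne carbon with the trifluoromethyl group. O8-C4 forms, joining the oxygen to the alkyne carbon with the hydrogen. These are the two new bonds, and they close the ring.

What is gone on the product side? No bond breaks as drawn. C1-S9 drops to a single bond. The triple bond C3-C4 is a double bond in the ring. The formal charges on S9 and O8 have disappeared.

Both reaction energies are differences between the separate, relaxed molecules of the two sides, product side less reactant side; in this class two molecules become one; a single level serves throughout, B3LYP-D3(BJ)/def2-SVP in the gas phase, for geometries and harmonic frequencies too. This step has an electronic reaction energy of -74.0 kcal/mol; with zero-point energy it stands at -69.7 kcal/mol: a correction of +4.3 kcal/mol. The correction is a change in zero-point energy, the energy that every vibration keeps even at absolute zero: two molecules end as one, so free motion has turned into further vibrations, and the product side holds more zero-point energy. Over all 22,029 computed steps in which two molecules become one, whatever their class, none larger than 28 non-hydrogen atoms, the correction has a median of +4.5 kcal/mol, and four in five lie between +3.4 kcal/mol and +5.6 kcal/mol; where no class is known, add 4.5 kcal/mol to the electronic reaction energy and keep a margin of 1.1 kcal/mol. That count is mostly of cycloadditions, though, and a whole class of any kind can lie outside its margin. +4.3 kcal/mol is the median correction of 679 counted steps of this one class; four in five of them lie from +3.8 kcal/mol to +4.8 kcal/mol; this step's own correction lies inside that range. On a further step of the class the estimate of the reaction energy with zero-point energy is its electronic reaction energy plus 4.3 kcal/mol, give or take 0.5 kcal/mol (how far that range reaches from its median); such a margin covers the correction alone and says nothing of how accurate either reaction energy is. Worked on this step, the rule by the count of molecules gives -69.5 kcal/mol; computed: -69.7 kcal/mol; 0.2 kcal/mol apart, inside the count's margin of 1.1 kcal/mol. The class's rule on this step: -74.0 kcal/mol plus 4.3 kcal/mol gives -69.7 kcal/mol, which is the computed value to the tenth; of the two the class's rule lands nearer. The def2-SVP basis is too small for the bonds of oxidised sulfur. On the same geometries the more reliable ωB97M-V/def2-TZVP gives this step an electronic reaction energy of -61.3 kcal/mol.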